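We start at the board with the drawing itself: `FC(F)(F)c1cccc([C:10]([CH:6]=[C:1]=[O:9])=[O:3])c1.C[C:2]#[C:4]C>>C[c:2]1[o:3][c:10](-c2cccc(C(F)(F)F)c2)[cH:6][c:1](=[O:9])[c:4]1C`. Let us walk round the atoms that react. On the left, C1 carries O9 and is double-bonded to C6, a carbon with one hydrogen. C6 links C1 to the carbonyl carbon C10, and C10 bears O3 and an aryl ring with a trifluoromethyl group meta to it. In the alkyne, C2 and C4 each carry one methyl group. Two bonds form, O3-C2 and C1-C4, and the drawn product is a six-membered ring of C2, O3, C10, C6, C1 and C4. In that product C10-C6 rises to a double bond, C2-C4 drops from a triple to a double bond, and O3-C10 and C6-C1 each drop to a single bond.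

As drawn, from left to right, this step is a [4+2] cycloaddition of an alpha-oxoketene with an alkyne to a 4H-pyran-4-one.

We now have two questions on the board. How high is the saddle point of this step? And how far does that number differ from one level of theory to another? The saddle point and the minima on both sides are optimised at B3LYP-D3(BJ)/def2-SVP, and every other level is a single point on those geometries. Energies are given in electronic energy at B3LYP-D3(BJ)/def2-SVP in the gas phase, unless something else is named, and a barrier is counted from the separated molecules. For the geometry's own level, the calculation finds a barrier in electronic energy above the separated molecules at B3LYP-D3(BJ)/def2-SVP in the gas phase that comes to 13.0 kcal/mol.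

We write four more names beside it. Changing the basis set alone, we have a barrier in electronic energy above the separated molecules at B3LYP-D3(BJ)/def2-TZVP//B3LYP-D3(BJ)/def2-SVP in the gas phase that comes to 16.3 kcal/mol. For the second name on the board, the saddle point carries a barrier in electronic energy above the separated molecules at PBE0-D3(BJ)/def2-TZVP//B3LYP-D3(BJ)/def2-SVP in the gas phase that comes to 14.5 kcal/mol. The third name brings a barrier in electronic energy above the separated molecules at ωB97M-V/def2-TZVP//B3LYP-D3(BJ)/def2-SVP in the gas phase that comes to 20.4 kcal/mol. With the fourth, we write down a barrier in electronic energy above the separated molecules at ωB97X-D/def2-TZVP//B3LYP-D3(BJ)/def2-SVP in the gas phase that comes to 21.0 kcal/mol.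

Now we turn to the two ends of the path. What separates the relaxed reactants from the relaxed product? For the geometry's own level, the calculation has a reaction energy of -61.0 kcal/mol in electronic energy between the separate, relaxed molecules of the two sides at B3LYP-D3(BJ)/def2-SVP in the gas phase. Keeping the order on the board, we next write a reaction energy of -53.3 kcal/mol in electronic energy between the separate, relaxed molecules of the two sides at B3LYP-D3(BJ)/def2-TZVP//B3LYP-D3(BJ)/def2-SVP in the gas phase, and then a reaction energy of -62.0 kcal/mol in electronic energy between the separate, relaxed molecules of the two sides at PBE0-D3(BJ)/def2-TZVP//B3LYP-D3(BJ)/def2-SVP in the gas phase. The two remaining entries are a reaction energy of -55.1 kcal/mol in electronic energy between the separate, relaxed molecules of the two sides at ωB97M-V/def2-TZVP//B3LYP-D3(BJ)/def2-SVP in the gas phase and a reaction energy of -54.9 kcal/mol in electronic energy between the separate, relaxed molecules of the two sides at ωB97X-D/def2-TZVP//B3LYP-D3(BJ)/def2-SVP in the gas phase.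

Back to the saddle point, where we set each barrier against the geometry's own level, name by name. For the change of basis set, going from B3LYP-D3(BJ)/def2-SVP to B3LYP-D3(BJ)/def2-TZVP//B3LYP-D3(BJ)/def2-SVP, in electronic energy in the gas phase, raises the barrier, counted from the separated molecules, by 3.3 kcal/mol. For the second name, going from B3LYP-D3(BJ)/def2-SVP to PBE0-D3(BJ)/def2-TZVP//B3LYP-D3(BJ)/def2-SVP, in electronic energy in the gas phase, raises the barrier, counted from the separated molecules, by 1.5 kcal/mol. For the third, going from B3LYP-D3(BJ)/def2-SVP to ωB97M-V/def2-TZVP//B3LYP-D3(BJ)/def2-SVP, in electronic energy in the gas phase, raises the barrier, counted from the separated molecules, by 7.4 kcal/mol. And for the fourth, going from B3LYP-D3(BJ)/def2-SVP to ωB97X-D/def2-TZVP//B3LYP-D3(BJ)/def2-SVP, in electronic energy in the gas phase, raises the barrier, counted from the separated molecules, by 8.0 kcal/mol.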